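`CC[C:4](C)=[N+:3]=[N-:2].CC(=O)[C:6]#[CH:8]`

Put yourself in the forecaster's seat, with nothing but two drawn molecules before you. The forecaster thought at once of a dipole adding across a triple bond to close a ring with two nitrogens in it. It reasoned that the two alkyl groups on C4 would push electron density into the dipole and make its carbon end the nucleophilic one. The acetyl group on C6 was expected to pull density out of the alkyne and leave the terminal carbon C8 as the electrophilic position. The forecaster concluded that donation from C4 into C8 should be the main interaction, so that the carbon-carbon bond should run in front while the nitrogen end would trail. It reasoned that well-suited partners should keep the barrier low for a cycloaddition, and it thought that the two alkyl groups at the new quaternary centre would cost something and keep the barrier from vanishing. With a ring closure that it expected to release energy, the forecaster pictured a transition state close to the reactants, with the carbon-carbon gap expected to be the tighter of the two.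

Now you can turn to the calculation, and names come before anything else: partner A is `CC[C:4](C)=[N+:3]=[N-:2]`, which bears N2, N3 and C4, and partner B is `[CH:8]#[C:6]C(C)=O`, which bears C6 and C8. The whole step, with its labels, is `CC[C:4](C)=[N+:3]=[N-:2].CC(=O)[C:6]#[CH:8]>>CC[C@@:4]1(C)[N:3]=[N:2][C:6](C(C)=O)=[CH:8]1`. What can you read off the drawing alone? C4-C8 forms and N2-C6 forms, and the drawn product `CC[C@]1(C)C=C(C(C)=O)N=N1` is a five-membered ring.

How close have the two molecules come at the saddle point? Take the carbon-carbon contact to begin with: the optimised structure has a C4-C8 distance of 2.15 Å at the transition state. On that distance, the forecast of 2.20 Å for C4-C8 was 0.05 Å too long, which counts as a hit. For scale, the finished ring shows a C4-C8 distance of 1.49 Å at the product end of the path. Then look at the nitrogen end, where the saddle point has an N2-C6 distance of 2.57 Å at the transition state. The forecast of 2.60 Å for N2-C6 was 0.03 Å too long, which counts as a hit. In the finished ring you find an N2-C6 distance of 1.44 Å at the product end of the path.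

Distances are one measure; how much bonding is there? A word on definitions before you read on: the charges are IAO charges and the bond orders are of Wiberg's kind, in the IAO basis, at B3LYP-D3(BJ)/def2-SVP. Counted that way, C4-C8 stands at 32% of its change in bond order at the transition state, and N2-C6 stands at 14% of its change in bond order. Which bond does the motion over the saddle point stretch? The structure has a single imaginary frequency of 366i cm-1, and of the stretching of the two forming bonds in the imaginary mode, C4-C8 makes up 75%. Does charge pass between the molecules? It does: partner A has given up 0.22 e of charge at the transition state. If you pool the two new bonds, on average the two forming bonds stand at 23% of their change in bond order at the transition state. As to where the saddle point lies along the path, the blind forecast that the transition state would be early holds: the saddle point is early.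

That leaves the energies, and you need a convention for them: unless something else is named, an energy here is an electronic energy at ωB97M-V/def2-TZVP on geometries from B3LYP-D3(BJ)/def2-SVP in the gas phase, and a barrier is counted from the separated molecules. What does it cost to bend each molecule into its shape at the saddle point? Here the 11.4 kcal/mol of electronic energy to distort partner A, the 6.9 kcal/mol of electronic energy to distort partner B and the electronic interaction energy of -17.1 kcal/mol between them add up to the barrier of 1.2 kcal/mol in electronic energy above the separated molecules at B3LYP-D3(BJ)/def2-SVP in the gas phase. Where does the path end? The ring closure comes with a reaction energy of -64.3 kcal/mol in electronic energy between the separate, relaxed molecules of the two sides at ωB97M-V/def2-TZVP//B3LYP-D3(BJ)/def2-SVP in the gas phase. And how high is the climb itself? The calculation gives a barrier of 4.9 kcal/mol in electronic energy above the separated molecules at ωB97M-V/def2-TZVP//B3LYP-D3(BJ)/def2-SVP in the gas phase. Against this value, the blind forecast of 9.0 kcal/mol for the barrier in electronic energy above the separated molecules at ωB97M-V/def2-TZVP//B3LYP-D3(BJ)/def2-SVP in the gas phase was 4.1 kcal/mol too high.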